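`C[NH:6][CH2:7][N:4](O)[CH:3]=O`

N4 of the reactant carries a hydroxyl group and two carbons: the carbonyl carbon C3 of a formyl group and the methylene carbon C7. C7 stands between two nitrogens, N4 and N6, and N6 bears a methyl group and one hydrogen. The molecule is a formamide with both the hydroxyl group and a methylaminomethyl arm on its nitrogen. The step as drawn is `C[NH:6][CH2:7][N:4](O)[CH:3]=O>>O[N:4]=[CH2:7].C[NH:6][CH:3]=O`.

Sorted by what happens to the bonds, this step stands with steps that start from one molecule, from a public data set, recomputed alike, in which likewise a carbon-nitrogen bond forms, two carbon-nitrogen bonds break and a carbon-nitrogen single bond becomes a double bond. The sorting looks at the changing bonds and at which of them share an atom, at nothing beyond in the molecule; the members hold up to 10 non-hydrogen atoms.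

Which bonds change, and between which atoms? N6-C3 forms, N4-C3 breaks, and C7-N6 breaks. C7-N4 rises to a double bond. At the saddle point the reacting atoms C3, N4, C7 and N6 form a ring of four atoms.

What comes out of the step? One molecule gives two. The new double bond makes formaldehyde oxime, in which C7 is a methylene end and N4 has C7 as its one carbon. The new bond at N6 makes methylformamide, in which N6 carries the formyl group in place of C7.

Electronic energies in the gas phase, barriers from the minimum at the reactant end of the path; both levels on geometries from B3LYP-D3(BJ)/def2-SVP.

Between B3LYP/def2-SVP and B3LYP-D3(BJ)/def2-SVP this step's barrier moves by -1.4 kcal/mol: from 56.4 kcal/mol to 55.0 kcal/mol. Over 162 steps of the class, computed alike, that change has a median of -0.7 kcal/mol; its middle eight tenths run from -1.6 kcal/mol to +0.2 kcal/mol: this step lies inside that span. The class's median move, -0.7 kcal/mol, is smaller than the allowance, so it is the allowance that counts; what carries over to a next step computed alike is the barrier at B3LYP/def2-SVP plus the class's median, with an allowance of 0.9 kcal/mol, as an estimate of the barrier at B3LYP-D3(BJ)/def2-SVP: eight of ten or more of the counted steps lay inside. With nothing added this step's barriers at B3LYP/def2-SVP and at B3LYP-D3(BJ)/def2-SVP lie 1.4 kcal/mol apart; the sum with the median, 55.7 kcal/mol, is 0.7 kcal/mol off, within the allowance. This step is itself among the 162 steps counted.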